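The forecaster could see the two reactants, `C#[C:3][C:7](=O)O` and `C=[C:9]=[C:1](C)C`, and the single product `C#[C:3][C:9](=C)[C:1](C)(C)[C:7](=O)O`, along with the list of bonds that change. It could see no length, no bond order and no energy from the calculation.

The drawn structures say this much. In the acid, the alkyne carbon C3 is bonded to the carboxyl carbon C7. In the allene, the middle carbon C9 is doubly bonded to C1, which bears two methyl groups. In the product C3 sits on C9 and C7 sits on C1. C1-C7 forms, C9-C3 forms, C7-C3 breaks, and C1-C9 drops to a single bond. The four reacting atoms make a ring of four at the saddle point.

The forecaster reasoned that a four-atom array of this kind has no helpful orbital match. It thought that the breaking bond is a strong one and that no catalyst is there to help. The barrier should therefore be very high in the forecaster's view. The forecaster judged that the two methyl groups on C1 might take up some cationic or radical character and give some relief. It reasoned that the alkynyl group could bridge between its old and its new partner through its in-plane pi electrons.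

On geometry, the forecaster argued that C7-C3 would have to be stretched a good deal before the new bonds pay anything back. It pictured the alkynyl carbon as a good migrating group and the middle allene carbon as the open site. C9-C3 was therefore expected to be a good part made, though not close to its final length. The forecaster thought that the energy released would pull the saddle point toward the reactant side, and that the heavy distortion would pull it toward the product side. It judged the transition state to be central.

The saddle point and the energies are the RGD1 data set's: electronic energies at B3LYP-D3/TZVP in the gas phase, each side as the set optimised it, each molecule on its own. The set assigned the saddle point to this reaction with a trained classifier and reports no path followed from it at a DFT level. Bond orders (Wiberg, IAO basis) and IAO charges are ours, at B3LYP-D3(BJ)/def2-SVP on the set's geometries.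

The breaking bond is the natural place to begin. The optimised saddle point has C7-C3 measuring 1.60 Å at the transition state. On that length, the forecast of 2.00 Å for C7-C3 was 0.40 Å too long. Next is the bond from the alkyne carbon to the allene, and the geometry shows C9-C3 measuring 2.04 Å. The forecast of 1.90 Å for C9-C3 was 0.14 Å too short, which counts as a hit. The other new bond completes the ring, with C1-C7 measuring 1.69 Å.

The bond orders say how far each bond has changed: C1-C7 has made 76% of its change in bond order, C9-C3 has made 29% of its change in bond order, and C7-C3 has made 23% of its change in bond order. Over the set, on average the three forming and breaking bonds stand at 43% of their change in bond order. As to where the saddle point lies, the blind forecast that the transition state would be central holds: the saddle point is central.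

Now the energies. The calculation finds a -36.4 kcal/mol reaction energy. The way back faces a reverse barrier of 107.7 kcal/mol above the product. In the forward direction there is a 71.4 kcal/mol barrier above the separate reactants. For this height, the blind forecast of 85.0 kcal/mol for the barrier was 13.6 kcal/mol too high.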